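Student: Which bonds change when this bridged molecule gives up its nitrogen, and what do the numbers for the two sides come to?

Tutor: Take the reaction as drawn, `C[C@@]1(C(F)(F)F)C[C@@H:1]2[N:7]=[N:6][C@@:4]1(C)[N:5]=[N:8]2>>C[C@@]1(C(F)(F)F)C[CH:1]=[N:7][N:6]=[C:4]1C.[N:8]#[N:5]`, and read the groups at its reacting atoms. C4 bears a methyl group, and the carbon next to it bears a second methyl group and a trifluoromethyl group. C1 bears a hydrogen, and next to it stands a methylene group that links it to that substituted carbon. The step drawn here, read from left to right, is a retro-Diels-Alder loss of dinitrogen from the bridged adduct of an azine and an alkene or allene.

The reactant `C[C@@]1(C(F)(F)F)C[C@H:1]2[N:8]=[N:5][C@:4]1(C)[N:6]=[N:7]2` is bicyclic, with C1 and C4 as its bridgeheads. Three two-atom bridges join them: the N7-N6 unit, the N5-N8 unit, and the methylene carbon with its substituted neighbour. Each nitrogen bridge is drawn with a nitrogen-nitrogen double bond. The product side holds two molecules: `C[C:4]1=[N:6][N:7]=[CH:1]C[C@@]1(C)C(F)(F)F`, a six-membered ring with two adjacent nitrogens, and `[N:8]#[N:5]`, dinitrogen. Two bonds break, C4-N5 and N8-C1. N5 and N8 leave as the dinitrogen molecule, and N5-N8 rises to a triple bond. In the ring, C4-N6 rises to a double bond, C1-N7 rises to a double bond, and N7-N6 drops to a single bond.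

Throughout this class one molecule becomes two; each reaction energy is the difference between the separate, relaxed molecules of the two sides: what the product side has, less what the reactant side has; energies, geometries and harmonic frequencies alike come from B3LYP-D3(BJ)/def2-SVP, gas phase; 298.15 K, every species an ideal gas at 1 atm. A correction of -15.2 kcal/mol leads from this step's reaction energy of -33.6 kcal/mol in electronic energy to -48.8 kcal/mol in free energy. By itself the entropy term is -12.9 kcal/mol: each of the two products has translation and rotation of its own, where the one reactant had a single share; the remaining -2.3 kcal/mol of the correction comes from zero-point energy and thermal enthalpy. Over 8,144 computed steps of every class in which one molecule becomes two (up to 24 non-hydrogen atoms), the corrections centre on a median of -15.1 kcal/mol, with four in five between -17.1 kcal/mol and -13.3 kcal/mol; without a class to go by, the estimate is the electronic reaction energy less 15.1 kcal/mol, give or take 2.0 kcal/mol. That margin comes from the steps counted, most of which lose a small molecule, and does not hold for every class: many steps that split a molecule take off about 18 kcal/mol. In this one class 538 steps are counted: median correction -15.3 kcal/mol, four fifths of them between -15.8 kcal/mol and -14.9 kcal/mol; this step lies inside that range. On a further step of the class the estimate of the reaction energy in free energy is its electronic reaction energy less 15.3 kcal/mol, give or take 0.5 kcal/mol, as far as that range reaches from the median; a margin here is on the correction alone, not on the reaction energy's own accuracy. On this step, by the count of molecules alone, -33.6 kcal/mol less 15.1 kcal/mol gives -48.7 kcal/mol, 0.1 kcal/mol from the computed -48.8 kcal/mol: inside the count's margin of 2.0 kcal/mol. By the class's median, -33.6 kcal/mol less 15.3 kcal/mol, the estimate for this step is -48.9 kcal/mol: a gap of 0.1 kcal/mol to the computed -48.8 kcal/mol, inside the class's margin of 0.5 kcal/mol; here the two rules come equally near.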